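`CO[C:5]1=[N:1][C@H:3](c2cccc([N+](=O)[O-])c2)[CH2:8]1>>CO[C:5](/[N:1]=[CH:3]/c1cccc([N+](=O)[O-])c1)=[CH2:8]`

`CO[C:5]1=[N:1][C@H:3](C2OCCO2)[CH2:8]1>>CO[C:5](/[N:1]=[CH:3]/C1OCCO1)=[CH2:8]`

Each of the two reactions drawn here, read from left to right, is a four-electron ring opening of a 1-azetine.

What stays the same in both reactions: the four-membered ring and everything on it but one group. The ring runs N1, C3, C8, C5 and back to N1, three carbons and one nitrogen, with a double bond between C5 and N1. C5 carries a methoxy group, C8 is a bare methylene, and C3 carries one hydrogen plus the group that varies. Note to self on the bonds, identical for both: one bond breaks, C8-C3, and that opens the ring. No bond forms between atoms that were unbonded. In the same step, C8-C5 rises to a double bond, N1-C3 rises to a double bond, and C5-N1 drops to a single bond. The one change between the reactions sits on C3, directly on an atom that loses a bond. In the 3-nitrophenyl member, C3 carries a benzene ring with a nitro group meta to the point of attachment. In the 1,3-dioxolan-2-yl member, C3 carries a saturated five-membered ring, two oxygens and three carbons, joined through the carbon between the two oxygens. Each product is an open chain: C8 is a terminal methylene doubly bonded to C5, C5 keeps the methoxy group and links to N1, and N1 is doubly bonded to C3, which now bears its hydrogen and the varied group.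

At 1.0 kcal/mol or less a gap counts as too close to call; a barrier means, for both members, the height above the reactant at its lowest located minimum; one set of geometries, from the gas phase, serves both media; electronic energy and the level B3LYP-D3(BJ)/def2-SVP apply to every barrier here.

In the gas phase one finds a barrier of 29.5 kcal/mol for the 3-nitrophenyl member and of 38.1 kcal/mol for the 1,3-dioxolan-2-yl member; the gap is 8.6 kcal/mol, and the lower barrier is the 3-nitrophenyl member's.

The 3-nitrophenyl member's barrier stands at 29.9 kcal/mol and the 1,3-dioxolan-2-yl member's at 38.0 kcal/mol in a conductor-like polarizable continuum model of toluene; the gap is 8.1 kcal/mol, and the lower barrier is the 3-nitrophenyl member's.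

The barriers move by +0.4 kcal/mol for the 3-nitrophenyl member and by -0.1 kcal/mol for the 1,3-dioxolan-2-yl member between the gas phase and the conductor-like model of toluene; the gap, the 1,3-dioxolan-2-yl member's barrier less the 3-nitrophenyl member's, goes from +8.6 kcal/mol to +8.1 kcal/mol: a move of 0.5 kcal/mol.

Taking the counted pairs of the class together, 399 pairs of 336 reactions, 0.2 kcal/mol is the median size of a barrier's move and 0.2 kcal/mol that of a gap's; eight of ten gaps move by 0.5 kcal/mol or less; among the 266 pairs with a called gap in the gas phase the order is the same in the conductor-like model of toluene for 256, the other way round for none and too close to call for 10; the count takes in this pair too.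

For a further pair of this class, take the gap in the gas phase as the estimate of the gap in the conductor-like model of toluene, usually to within 0.5 kcal/mol; a barrier by itself moves by 0.2 kcal/mol in the median, no further than a gap (0.2 kcal/mol); how true the continuum model is lies outside these numbers.

The gap of this pair moves by 0.5 kcal/mol, which lies within the 0.5 kcal/mol that covers eight cases of ten; the pair's order holds: the 3-nitrophenyl member has the lower barrier in the gas phase and in the conductor-like model of toluene.

How often such an estimate holds was counted on some computed cases of the class; for further cases it may hold less often.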